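Read off the drawing `FC(F)(F)C(F)(F)[CH:5]=[CH2:9].FC(F)(F)[C:8](=[O:3])[O:10][OH:1]>>FC(F)(F)C(F)(F)[C@@H:5]1[CH2:9][O:1]1.FC(F)(F)[C:8]([OH:3])=[O:10]`, C5 and C9 are the two carbons of a carbon-carbon double bond: C5 bears one hydrogen and a pentafluoroethyl group, and C9 is a methylene end with two hydrogens. The step drawn here, read from left to right, is an epoxidation of an alkene by a peracid (the Prilezhaev reaction). The alkene `[CH2:9]=[CH:5]C(F)(F)C(F)(F)F` has a side chain in which C5 is joined to a difluoromethylene carbon, and that carbon ends in a trifluoromethyl group. The peracid `[O:3]=[C:8]([O:10][OH:1])C(F)(F)F` is trifluoroperacetic acid, with a chain in which H1 sits on O1, O1 on O10 and O10 on C8; C8 holds O3 by a double bond and carries a trifluoromethyl group of its own. On the product side stand the epoxide `FC(F)(F)C(F)(F)[C@@H:5]1[CH2:9][O:1]1` and trifluoroacetic acid `[O:10]=[C:8]([OH:3])C(F)(F)F`. The epoxide is a three-membered ring with the pentafluoroethyl group on C5, a carbon drawn with a defined configuration. O1 is the ring oxygen: C9-O1 and C5-O1 are new bonds, O1-O10 breaks, and C9-C5 drops to a single bond. H1 passes from O1 to O3, where H1-O3 forms and O1-H1 is lost. At C8 the two oxygens exchange roles: C8-O3 drops to a single bond, and O10-C8 rises to a double bond. The geometries come from B3LYP-D3(BJ)/def2-SVP and stay the same at both levels; the comparison is of electronic energies in the gas phase; each reaction energy is taken between the separate, relaxed molecules of the two sides. From B3LYP-D3(BJ)/def2-SVP to B3LYP-D3(BJ)/def2-TZVP this step's reaction energy goes from -49.8 kcal/mol to -46.5 kcal/mol; the shift is +3.3 kcal/mol. For this class (503 counted steps), the median shift is +2.8 kcal/mol and eight of ten fall between +2.3 kcal/mol and +3.4 kcal/mol; among those counted, this step lies inside that span. For a further step in this class, add 2.8 kcal/mol to its reaction energy at B3LYP-D3(BJ)/def2-SVP to estimate the one at B3LYP-D3(BJ)/def2-TZVP; 0.6 kcal/mol is the margin (how far that span reaches from its median); it is the shift's spread that the margin measures: how near either level comes to the true value is another matter. For this step the rule yields -49.8 kcal/mol plus 2.8 kcal/mol, that is -47.0 kcal/mol; the value computed at B3LYP-D3(BJ)/def2-TZVP is -46.5 kcal/mol; the two values lie 0.5 kcal/mol apart, inside the margin.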